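`C/[CH:6]=[CH:8]/[CH:1]=[CH:3]/C#N.CN(C)C(=O)[C:7]#[CH:5]`

A cyano group stands on C3 and a methyl group on C6, the two ends of the conjugated chain C6-C8-C1-C3 in `C/[CH:6]=[CH:8]/[CH:1]=[CH:3]/C#N`. In `CN(C)C(=O)[C:7]#[CH:5]` the alkyne carbon C7 bears a dimethylamide group through its carbonyl carbon, and the alkyne carbon C5 bears hydrogen. The reaction as drawn is `C/[CH:6]=[CH:8]/[CH:1]=[CH:3]/C#N.CN(C)C(=O)[C:7]#[CH:5]>>CN(C)C(=O)[C:7]1=[CH:5][C@@H:3](C#N)[CH:1]=[CH:8][C@H:6]1C`.

As drawn, from left to right, this step is a Diels-Alder reaction with an alkyne as the dienophile. Turning an acyl group about its bond to the alkyne carbon can give more than one saddle point, and only one of them is given here, so its barrier is not shown to be the lowest; a check of eight reactions of amide, aldehyde, trifluoromethyl ketone and diester alkynes (b3lyp-d3bj with def2-svp, up to five starts each) found two to four, the two lowest about the same in height on six, close on two.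

Two bonds form between the two molecules: C6-C7 joins the methyl-bearing end of the diene to the amide-bearing alkyne carbon, and C3-C5 joins the cyano-bearing end to the alkyne carbon that bears hydrogen. Within the diene, C6-C8 and C1-C3 each drop to a single bond, and C8-C1 rises to a double bond. C7-C5 drops from a triple to a double bond. What is new in the product is a six-membered ring of carbon atoms, in which C3 and C6 are saturated ring carbons, each with one hydrogen and its substituent and each a stereocentre as drawn, and the amide group stands on the ring alkene carbon C7.

Barriers from the separated molecules, in electronic energy, in the gas phase, on geometries optimised at B3LYP-D3(BJ)/def2-SVP. Between M06-2X/def2-TZVP and ωB97M-V/def2-TZVP this step's barrier moves by +0.2 kcal/mol: from 17.6 kcal/mol to 17.8 kcal/mol. Eight of ten of the 377 steps of its class computed alike show a move between -0.3 kcal/mol and +0.7 kcal/mol, with a median of +0.2 kcal/mol: this step lies inside that span. At +0.2 kcal/mol the class's median move adds little, so the allowance matters most; for a next step computed alike, put the ωB97M-V/def2-TZVP barrier at the M06-2X/def2-TZVP barrier plus the class's median, allowance 0.5 kcal/mol: for eight of ten or more of the counted steps the allowance was enough. With no median added, this step's two barriers, 17.6 kcal/mol and 17.8 kcal/mol, are 0.2 kcal/mol apart; after the median is added the sum, 17.8 kcal/mol, stands 0.0 kcal/mol away, within the allowance. This step does not belong to the 377 steps counted.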